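The drawn ring of `C[C@H:5]1[CH:8]=[C:3](c2ccncc2)[CH2:7][S:2]1(=O)=O` has five members, one of them sulfur. S2 carries two oxygen atoms and is bonded to C5 and C7. C5 is a stereocentre that bears a methyl group and one hydrogen, and C7 is a methylene group. C8 bears one hydrogen and is joined by a double bond to C3, and C3 bears a pyridyl group. The reacting atoms can be read off directly: C5-S2 breaks, C7-S2 breaks, and S2 leaves with its two oxygen atoms as sulfur dioxide, `O=S=O`. In the same step C5-C8 rises to a double bond, C3-C7 rises to a double bond, and C8-C3 drops to a single bond. This list of bonds applies to both rival paths. They part only in the geometry of the new alkene: the Z-alkene path ends in `C=C(/C=C\C)c1ccncc1`, and the E-alkene path ends in `C=C(/C=C/C)c1ccncc1`.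

The forecaster reasoned that the C5 end would rotate as its bond to sulfur lengthened. It thought that the methyl group would swing outward on the way to the E-alkene and inward on the way to the Z-alkene. The forecaster argued that outward rotation would keep the methyl group in open space. It reasoned that inward rotation would carry the methyl group close to the hydrogen on C7 and, mistakenly, to the pyridyl group on C3, which in fact points outward from the opening ring, away from the methyl group. The forecaster judged that the pyridyl group would change the electronic character of the step only slightly and, from that mistaken premise, that it would penalize the inward path further. It judged that a lone methyl group would impose a limited penalty and that the two barriers would still differ. The forecaster expected that the E-alkene path would have the lower barrier, and it guessed a definite size for the gap.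

In what comes next, barriers are counted from the reactant at its lowest located minimum; unless something else is named they are given in electronic energy, in the gas phase, at ωB97M-V/def2-TZVP//B3LYP-D3(BJ)/def2-SVP. The blind forecast that the E-alkene path would have the lower barrier holds: the barrier in electronic energy above the reactant at its lowest located minimum at ωB97M-V/def2-TZVP//B3LYP-D3(BJ)/def2-SVP in the gas phase on the E-alkene path, 32.5 kcal/mol, is lower than that on the Z-alkene path, 38.0 kcal/mol. On the size of the difference, the blind forecast of 3.0 kcal/mol for the gap by which the E-alkene path would lie below the other, both barriers taken in electronic energy above the reactant at its lowest located minimum at ωB97M-V/def2-TZVP//B3LYP-D3(BJ)/def2-SVP in the gas phase, came out 2.5 kcal/mol too small.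

The two saddle points can now be compared through the bonds to sulfur, and the bond orders are of Wiberg's kind, in the IAO basis, at B3LYP-D3(BJ)/def2-SVP. The optimised structure on the E-alkene path has 2.45 Å for C5-S2 and 2.15 Å for C7-S2 at the E-alkene transition state. The saddle point on the Z-alkene path has 2.50 Å for C5-S2 and 2.20 Å for C7-S2 at the Z-alkene transition state. The E-alkene path is favoured over the Z-alkene path, of the paths computed. Put as one number, the barrier in electronic energy above the reactant at its lowest located minimum at ωB97M-V/def2-TZVP//B3LYP-D3(BJ)/def2-SVP in the gas phase of the Z-alkene path lies 5.5 kcal/mol above that of the E-alkene path.

How far has each path come at its saddle point? The transition state is central in both paths. The two paths are about the same in the mean share of their change in bond order that the two breaking bonds have made and the synchronicity, all at the transition state. Bond by bond, C5-S2 at the E-alkene transition state, 2.45 Å, is shorter than that bond at the Z-alkene transition state, 2.50 Å, and C7-S2 at the E-alkene transition state, 2.15 Å, is shorter than that bond at the Z-alkene transition state, 2.20 Å. Within the Z-alkene saddle point, at the Z-alkene transition state, C7-S2 is less advanced than C5-S2.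

Beyond the saddle points lie the separated diene and sulfur dioxide. For these two product sides, the reaction energy in electronic energy between the separate, relaxed molecules of the two sides at ωB97M-V/def2-TZVP//B3LYP-D3(BJ)/def2-SVP in the gas phase on the Z-alkene path, 20.1 kcal/mol, is higher than that on the E-alkene path, 17.7 kcal/mol. A second pair of barriers comes from the geometry calculation itself: the barrier in electronic energy above the reactant at its lowest located minimum at B3LYP-D3(BJ)/def2-SVP in the gas phase on the Z-alkene path, 23.7 kcal/mol, is higher than that on the E-alkene path, 19.9 kcal/mol.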